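Which groups sit on or next to the reacting atoms of `C/[N+:4]([CH2-:2])=[CH:6]\[C:5](C)=O.CC(C)[C:8]#[CH:7]>>CC(C)[C:8]1=[CH:7][C@@H:6]([C:5](C)=O)[N:4](C)[CH2:2]1`? In the azomethine ylide, C2 is a methylene end with a formal negative charge. It is bonded to N4, which bears a formal positive charge and a methyl group. C6 has one hydrogen, a double bond to N4 and an acetyl group, joined through C5. In the alkyne, C7 carries a hydrogen and C8 an isopropyl group.

As drawn, from left to right, this step is a 1,3-dipolar cycloaddition of an azomethine ylide to an alkyne.

Which new bonds join the two molecules? C6-C7 forms between the acetyl-bearing carbon of the ylide and the hydrogen-bearing carbon of the alkyne. C2-C8 forms between the methylene end and the isopropyl-bearing carbon.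

What becomes of the multiple bonds? C7-C8, a triple bond in the alkyne, is a double bond in the product `C[C:5](=O)[C@@H:6]1[CH:7]=[C:8](C(C)C)[CH2:2][N:4]1C`. The double bond at N4 is gone: N4 has three single bonds, and neither N4 nor C2 has a formal charge.

What does the product contain that neither reactant has? It has a five-membered ring of C2, N4, C6, C7 and C8. With four different groups on it, C6 is a stereocentre as drawn.

A solvent model enters by single points alone, on the geometries optimised in the gas phase; each barrier stands above the separated molecules; the level is B3LYP-D3(BJ)/def2-SVP throughout, and the kind of energy is electronic. This step has a barrier of 2.9 kcal/mol in the gas phase and one of 4.4 kcal/mol in a conductor-like polarizable continuum model of toluene; the shift with the change of medium is +1.5 kcal/mol. With 208 steps of this class counted, the shifts centre on a median of +1.5 kcal/mol, with eight of ten inside +1.0 kcal/mol to +1.8 kcal/mol; this step belongs to those counted and lies within that span. Should a further step of the class come up, its barrier in the gas phase plus 1.5 kcal/mol stands for the one in the conductor-like model of toluene, plus or minus 0.5 kcal/mol, the farthest that the span runs from its median; that margin is on the change of medium alone. Put to this step, the rule gives 2.9 kcal/mol plus 1.5 kcal/mol, or 4.4 kcal/mol: to the tenth the barrier computed in the conductor-like model of toluene; had nothing been added, 1.5 kcal/mol would lie between the two.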